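`O=[C:2]=[CH:6]Br.CC(C)(C)OC[CH:7]=[O:5]>>CC(C)(C)OC[C@@H:7]1[C@@H:6](Br)[C:2](=O)[O:5]1`

`O=[C:2]=[CH:6]F.CC(C)(C)OC[CH:7]=[O:5]>>CC(C)(C)OC[C@H:7]1[C@H:6](F)[C:2](=O)[O:5]1`

One class holds both reactions shown: taken from left to right as drawn, either one is a [2+2] cycloaddition of a ketene with a carbonyl compound to a beta-lactone.

Both reactions share one partner on the left-hand side: the aldehyde with a tert-butoxymethyl group on its carbonyl carbon C7, whose carbonyl oxygen is O5. The other partner on that side is in each case a ketene, with its central carbon C2 doubly bonded to its own oxygen and to the terminal carbon C6. For the bromo member and the fluoro member alike, the right-hand side is one molecule, a beta-lactone with a four-membered ring of C7, C6, C2 and O5. Two bonds stand in it that the left-hand side lacks: C6-C7 forms between the terminal ketene carbon and the aldehyde carbon, and C2-O5 forms between the central ketene carbon and the aldehyde oxygen. C6-C2 drops to a single bond, and C7-O5 drops to a single bond. No pair of atoms joined on the left-hand side is parted on the right-hand side. The one changed group is the halogen on C6: a bromine atom in the bromo member, a fluorine atom in the fluoro member. On the left-hand side it stands on the terminal ketene carbon; on the right-hand side it stands on the ring carbon between C2 and C7. On both sides, its carbon is an atom whose bonds change.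

Only the level changes; the reaction energies stay electronic and in the gas phase; structures are not part of the comparison: reactants and products are those optimised at B3LYP-D3(BJ)/def2-SVP for both levels; either member's reaction energy is a difference between the separate, relaxed molecules of the two sides: right-hand side less left-hand side; lower means further towards the negative; at 1.0 kcal/mol or less apart, two reaction energies are too close to call.

At B3LYP/def2-SVP the reaction energy of the bromo member is -34.4 kcal/mol and that of the fluoro member -43.5 kcal/mol, so that the fluoro member lies 9.1 kcal/mol lower.

For the reaction energy at B3LYP-D3(BJ)/def2-SVP the calculation returns -39.7 kcal/mol for the bromo member and -47.6 kcal/mol for the fluoro member: the fluoro member is lower in reaction energy by 7.9 kcal/mol.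

The difference, the fluoro member's reaction energy less the bromo member's, is what a formal exchange would cost or give: the fluoro member's reaction forwards together with the bromo member's backwards.

The step from B3LYP/def2-SVP to B3LYP-D3(BJ)/def2-SVP changes the reaction energy of the bromo member by -5.3 kcal/mol and that of the fluoro member by -4.1 kcal/mol; that takes the difference from -9.1 kcal/mol to -7.9 kcal/mol: a change of 1.2 kcal/mol.

From 357 reactions of this class 461 pairs were formed and counted: this change of level shifts a reaction energy by 5.4 kcal/mol and the difference within a pair by 0.9 kcal/mol, median sizes; in eight pairs out of ten the difference changes by at most 1.5 kcal/mol; a lower member is named at B3LYP/def2-SVP in 396 pairs; at B3LYP-D3(BJ)/def2-SVP that member stays lower in 379, gives way in none, and the call is too close in 17; this pair is part of that count.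

Looking ahead to the next pair of this class, take the difference at B3LYP-D3(BJ)/def2-SVP to be its value at B3LYP/def2-SVP: within 1.5 kcal/mol of that value eight times out of ten; the ranking is kept in 379 of 396 ranked pairs; the 0.9 kcal/mol of a difference compares with 5.4 kcal/mol for a reaction energy on its own: at least double; the 1.5 kcal/mol reflects how the differences scatter, not how accurate either level is.

In this pair the difference changes by 1.2 kcal/mol, within the rule's 1.5 kcal/mol; and the fluoro member keeps the lower reaction energy from B3LYP/def2-SVP to B3LYP-D3(BJ)/def2-SVP.

How often such an estimate holds was counted on some computed cases of the class; for further cases it may hold less often.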